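`O=[N+]([O-])c1cccc([C@H:5]2[CH:8]=[CH:2][CH2:4][S@@:7](=O)[O:9]2)c1`

What does exchanging the 3-nitrophenyl group on C5 for an acetyl group do to the barrier and the transition state of this loss of sulfur dioxide?

Both reactions start from the same six-membered ring and break the same two bonds. The ring runs from C5 through C8, C2, C4 and S7 to O9 and back to C5, with a double bond between C8 and C2 and one further oxygen on S7. The two reactions are `O=[N+]([O-])c1cccc([C@H:5]2[CH:8]=[CH:2][CH2:4][S@@:7](=O)[O:9]2)c1>>O=[N+]([O-])c1cccc(/[CH:5]=[CH:8]/[CH:2]=[CH2:4])c1.O=[S:7]=[O:9]` for the 3-nitrophenyl member and `CC(=O)[C@@H:5]1[CH:8]=[CH:2][CH2:4][S@:7](=O)[O:9]1>>CC(=O)/[CH:5]=[CH:8]/[CH:2]=[CH2:4].O=[S:7]=[O:9]` for the acetyl member. In each, C4-S7 breaks and C5-O9 breaks, and a diene leaves along with sulfur dioxide. C4-C2 rises to a double bond, C8-C5 rises to a double bond, C2-C8 drops to a single bond, and O9-S7 gains double-bond character.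

Only the group on C5 differs. C5 is itself a reacting atom, the carbon of the breaking bond C5-O9, and the group stands directly on it. How high is the barrier with each group? Does C5-O9, the bond at the changed carbon, look different at the transition state? And what of C4-S7, the other breaking bond?

For the energies, unless something else is named, an energy here is an electronic energy at ωB97M-V/def2-TZVP on geometries from B3LYP-D3(BJ)/def2-SVP in the gas phase, and a barrier is counted from the reactant at its lowest located minimum. In the calculation, going from the 3-nitrophenyl member to the acetyl member raises the barrier in electronic energy above the reactant at its lowest located minimum at ωB97M-V/def2-TZVP//B3LYP-D3(BJ)/def2-SVP in the gas phase by 4.3 kcal/mol, from 20.7 kcal/mol to 25.0 kcal/mol.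

In both members the reacting atoms form a ring of six atoms at the transition state, and that transition state is endo. The acetyl member's is also s-cis, with the oxygen of its carbonyl group on the same side of its bond to C5 as the forming double bond C8-C5.

For the bonds, bond orders are Wiberg bond orders in the IAO basis, at B3LYP-D3(BJ)/def2-SVP. Turning to C5-O9 and C4-S7, the two members are about the same in the C4-S7 distance, the C5-O9 distance, the mean share of their change in bond order that the two breaking bonds have made and the synchronicity, all at the transition state. As for the place on the path, the transition state is central in both members.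

Where does the step end? The reaction energy in electronic energy between the separate, relaxed molecules of the two sides at ωB97M-V/def2-TZVP//B3LYP-D3(BJ)/def2-SVP in the gas phase for the 3-nitrophenyl member, 5.5 kcal/mol, and that for the acetyl member, 6.5 kcal/mol, are about the same.

Back at the two barriers, the barrier in electronic energy above the reactant at its lowest located minimum at B3LYP-D3(BJ)/def2-SVP in the gas phase for the 3-nitrophenyl member, 17.2 kcal/mol, is lower than that for the acetyl member, 21.3 kcal/mol.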